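Take the reaction as drawn, `Fc1cc(F)cc([C:7]#[N+:1][CH2-:8])c1.C[N:6]=[CH2:9]>>C[N:6]1[CH2:8][N:1]=[C:7](c2cc(F)cc(F)c2)[CH2:9]1`, and start with the two bonds that have to be made: C7-C9 forms and C8-N6 forms. Where do these atoms sit? C7 carries the benzene ring with its two fluorine atoms and is bonded to N1, and N1 is bonded to the methylene end C8. In the imine, C9 is doubly bonded to N6, and N6 carries the methyl group. C9-N6 drops to a single bond, and C7-N1 drops from a triple to a double bond. Nothing on the drawing is marked to break. The product holds a new five-membered ring.

As drawn, from left to right, this step is a 1,3-dipolar cycloaddition of a nitrile ylide to an imine.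

Now, what do you want to ask about this step? How high is the barrier on the way to that ring? And when somebody quotes you "the barrier", which number is meant? Keep in view that every barrier below belongs to one and the same saddle point.

You need a convention before any number makes sense: the level is ωB97M-V/def2-TZVP//B3LYP-D3(BJ)/def2-SVP in the gas phase, the energies are given in electronic energy and a barrier is counted from the separated molecules, unless something else is named. On that footing the calculation finds a barrier that comes to 5.0 kcal/mol above the separated molecules, in electronic energy at ωB97M-V/def2-TZVP//B3LYP-D3(BJ)/def2-SVP in the gas phase.

What happens when you leave the bare electronic energy? Take zero-point energy next, and the step shows a barrier that comes to 6.5 kcal/mol above the separated molecules, in electronic energy with zero-point energy at ωB97M-V/def2-TZVP//B3LYP-D3(BJ)/def2-SVP in the gas phase.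

The enthalpy of activation is the heat taken up at constant pressure in going from the separated molecules to the saddle point. For this step you get a barrier that comes to 6.0 kcal/mol above the separated molecules, in enthalpy at ωB97M-V/def2-TZVP//B3LYP-D3(BJ)/def2-SVP in the gas phase. Written as a shift, at B3LYP-D3(BJ)/def2-SVP in the gas phase, enthalpy in place of electronic energy moves the barrier, counted from the separated molecules, by 1.0 kcal/mol: the two values count as about the same.

And free energy? In the harmonic treatment the step has a barrier that comes to 18.2 kcal/mol above the separated molecules, in free energy (harmonic, 1 atm) at ωB97M-V/def2-TZVP//B3LYP-D3(BJ)/def2-SVP in the gas phase. Written as a shift, at B3LYP-D3(BJ)/def2-SVP in the gas phase, free energy (harmonic, 1 atm) in place of electronic energy raises the barrier, counted from the separated molecules, by 13.2 kcal/mol.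

What about the low modes? Treated after Grimme, they give a barrier that comes to 19.0 kcal/mol above the separated molecules, in free energy (low modes after Grimme, 1 atm) at ωB97M-V/def2-TZVP//B3LYP-D3(BJ)/def2-SVP in the gas phase.

One choice remains, the standard state. Change it, and the harmonic treatment gives a barrier that comes to 16.3 kcal/mol above the separated molecules, in free energy (harmonic, 1 M) at ωB97M-V/def2-TZVP//B3LYP-D3(BJ)/def2-SVP in the gas phase. With the low modes after Grimme, the same change gives a barrier that comes to 17.1 kcal/mol above the separated molecules, in free energy (low modes after Grimme, 1 M) at ωB97M-V/def2-TZVP//B3LYP-D3(BJ)/def2-SVP in the gas phase.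

Where does the step lead, once the ring is closed? The path has a reaction energy that comes to -64.8 kcal/mol between the minima at the two ends of the path, in electronic energy at ωB97M-V/def2-TZVP//B3LYP-D3(BJ)/def2-SVP in the gas phase. It also has a reaction energy that comes to -58.5 kcal/mol between the minima at the two ends of the path, in electronic energy at B3LYP-D3(BJ)/def2-SVP in the gas phase.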